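`N#C[C:9]#[N+:2][O-:3].O=C/[CH:8]=[CH:6]/Cl`

A cyano group sits on C9 of `N#C[C:9]#[N+:2][O-:3]`, and a formyl group and a chlorine atom sit on the two alkene carbons of `O=C/[CH:8]=[CH:6]/Cl`: the formyl group on C8, the chlorine atom on C6. In the cyano compound, C9 is bonded to the cyano carbon and to N2, and N2 is bonded to O3 in turn, so that C9 and O3 are the two ends of a three-atom chain. N2 bears a formal positive charge and O3 a formal negative charge. The partner is an aldehyde with three carbons in its chain: the carbonyl carbon is attached to C8, and C6 is the end of the chain. C8 and C6 each carry one hydrogen, and the formyl group and the chlorine atom are drawn on opposite sides of the double bond. The chlorine atom is therefore attached directly to a reacting carbon, and the carbonyl carbon is attached directly to the other. In a single step, C9-C8 forms and O3-C6 forms, while C9-N2 drops to a double bond and C8-C6 drops to a single bond. At the transition state the reacting atoms form a ring of five atoms, and the formyl group's C=O is s-cis to the reacting C8-C6 double bond. The product is `N#C[C:9]1=[N:2][O:3][C@H:6](Cl)[C@H:8]1C=O`, a neutral five-membered ring that runs C9, N2, O3, C6, C8 and back to C9, with no formal charge on N2 or O3. The cyano group stays on C9, outside the ring. C6 lies between O3 and C8 and carries the chlorine atom and one hydrogen. C8 lies between C6 and C9 and carries the formyl group and one hydrogen, which places the formyl group on the ring carbon next to the cyano-bearing C9. Both C6 and C8 are drawn as stereocentres. 40 reactions that we have computed ourselves make up a card of this reaction's class: each, as drawn, a 1,3-dipolar cycloaddition of a nitrile oxide to an alkene, each with a path that joins its two ends; all of them pair a nitrile oxide with an (E)-1,2-disubstituted alkene, come from parent structures in which the group on the nitrile oxide's carbon and the (E) group on the beta carbon of the enal are varied, and have 9 to 11 non-hydrogen atoms in all. A barrier counts from the separated molecules; all energies are electronic, at ωB97M-V/def2-TZVP//B3LYP-D3(BJ)/def2-SVP in the gas phase. Eight of ten barriers of the card lie between 8.7 kcal/mol and 16.8 kcal/mol; the median is 11.9 kcal/mol. How far such an estimate carries, the members show: left out in turn and given the median of the others, they are missed by 2.6 kcal/mol on the mean; for 45% of them the estimate lies within two kcal/mol. For this reaction the estimate, the median of the other members, is 11.8 kcal/mol. The barrier from the calculation itself is 15.0 kcal/mol. Against the card's middle eight tenths this barrier lies inside the span. The estimate is 3.2 kcal/mol too low; this miss is larger than the card's mean error, 2.6 kcal/mol. At the saddle point, for C9-C8 eight of ten of the card's reactions have 2.07 Å to 2.26 Å, the card estimates 2.17 Å, and the calculation gives 2.20 Å; for O3-C6 eight of ten of the card's reactions have 2.21 Å to 2.47 Å, the card estimates 2.35 Å, and the calculation gives 2.30 Å. As judged by how far its bonds have changed, the saddle point is early.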